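The reactant `CO[C@H:3]1[C:5](=O)[CH:1]=[C:9]1c1cc(F)cc(F)c1` is a cyclobutenone: a four-membered carbon ring holding one ketone carbonyl and one double bond. What sits on each ring carbon? C3 carries a methoxy group and one hydrogen, and it is the stereocentre of the molecule. C5 is the carbonyl carbon, bonded to C3 on one side and to C1 on the other. C1 carries one hydrogen. C9 carries a phenyl ring with two fluorine atoms, both meta to the point of attachment; C9 is double-bonded to C1 and single-bonded to C3.

What does the four-membered ring become? The product is `CO/[CH:3]=[C:9](\c1cc(F)cc(F)c1)[CH:1]=[C:5]=O`, an open chain in which that ring is gone. The two structures are isomers, and neither bears a formal charge. At one end of the chain C5 stands in a ketene, double-bonded to its oxygen and to C1. At the other end C3 is double-bonded to C9 and is no longer a stereocentre. As drawn, the methoxy group and the difluorophenyl group stand cis across that double bond.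

Which bonds change on the way from one structure to the other? Lining up the labels on both sides settles it. C5-C3 breaks, so the ring opens between the carbonyl carbon and the carbon bearing the methoxy group. C5-C1 rises to a double bond. C9-C3 rises to a double bond. C1-C9 drops to a single bond. One bond breaks, no new bond forms, and the other three change their order among the same four carbons.

Do the substituents change their places? They stay where they are: C3 keeps its methoxy group and its hydrogen, C1 its hydrogen, C9 its difluorophenyl group, and the carbonyl oxygen stays on C5.

How high is the climb to the saddle point of this opening?

No structure was relaxed in a solvent: each number there rests on single points at the gas-phase geometries and is set against the gas phase; energies are electronic, at B3LYP-D3(BJ)/def2-SVP, the barrier counted from the minimum at the reactant end of the path; 0.5 kcal/mol or less counts as about the same. The calculation finds for the ring opening a barrier of 21.6 kcal/mol in the gas phase. In the conductor-like model acetonitrile raises the barrier by 0.9 kcal/mol and toluene raises it by 0.5 kcal/mol: the second counts as about the same as in the gas phase. In SMD acetonitrile raises the barrier by 1.2 kcal/mol and toluene raises it by 0.9 kcal/mol. The conductor-like model and SMD lie within 0.5 kcal/mol of each other in the barrier, for each solvent.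

By charge is meant the IAO charge. The labelled atoms are C1, C3, C5 and C9, the carbons of the ring as drawn: C5-C3 breaks, C5-C1 rises to a double bond, C9-C3 rises to a double bond, and C1-C9 drops to a single bond. At the transition state the labelled atoms bear about as much charge, signs aside, as at the reactant end of the path. Take 100 steps computed alike whose labelled atoms bear about as much charge, signs aside, at the transition state: acetonitrile in the conductor-like model lowers the barrier in 51 of them, leaves it about the same in 33 and raises it in 16; this step is among the 16 with the higher barrier; in SMD acetonitrile raises this step's barrier.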